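The forecaster could see the structures and the bonds that change, and it could see no number from any calculation. The step as drawn is `O=[C:8]1[CH2:4]/[C:7](=C/OC(F)(F)F)[O:2]1>>O=[C:8]=[O:2].FC(F)(F)OC=[C:7]=[CH2:4]`. The step drawn here, read from left to right, is a loss of carbon dioxide from a 4-alkylidene beta-lactone to an allene.

Start with what the drawing gives. The reactant holds a four-membered ring made of O2, C7, C4 and C8. C8 carries the carbonyl oxygen outside the ring, and C4 is the ring methylene. C7 carries a double bond out of the ring, to a carbon that bears the trifluoromethoxy group. Two ring bonds break, C4-C8 and O2-C7. C8 leaves with O2 and the carbonyl oxygen as carbon dioxide, and C8-O2 rises to a double bond. C4 and C7 stay joined in the other product, where C4-C7 rises to a double bond. C7 ends up as the central carbon of the allene, and C4 as its methylene end.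

The forecaster reasoned that two ring bonds must break in a single step. It judged the orbital symmetry of a truly concerted path to be unfavourable, and it thought these two points would set the height of the barrier. It expected O2-C7 to be stretched further than C4-C8 at the saddle point, and it guessed a length for each. The forecaster reasoned that pulling O2-C7 apart would put positive character on C7 and negative charge on the part holding C8 and O2. It thought the oxygen of the trifluoromethoxy group one carbon away should steady C7, which is probably mistaken, as that group withdraws electrons by induction and is badly placed to donate into the in-plane orbital that empties at C7. The forecaster assumed that the double bond already present on C7 would leave the step less energy to release than a simple alkene-forming loss of carbon dioxide. It concluded that the saddle point should sit midway along the path.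

Now to the calculation. It locates a saddle point with a single imaginary frequency of 895i cm-1, and the path has a single stage.

Energies next. Barriers are counted from the reactant at its lowest located minimum; unless something else is named they are given in electronic energy, in the gas phase, at B3LYP-D3(BJ)/def2-TZVP//B3LYP-D3(BJ)/def2-SVP. Across the whole step the calculation has a -5.7 kcal/mol reaction energy in electronic energy between the separate, relaxed molecules of the two sides at B3LYP-D3(BJ)/def2-TZVP//B3LYP-D3(BJ)/def2-SVP in the gas phase. Between the two sides stands a barrier of 52.3 kcal/mol in electronic energy above the reactant at its lowest located minimum at B3LYP-D3(BJ)/def2-TZVP//B3LYP-D3(BJ)/def2-SVP in the gas phase. The blind forecast of 42.0 kcal/mol for the barrier in electronic energy above the reactant at its lowest located minimum at B3LYP-D3(BJ)/def2-TZVP//B3LYP-D3(BJ)/def2-SVP in the gas phase was 10.3 kcal/mol too low.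

The two ring bonds come next. For the carbon-carbon bond of the ring, the optimised structures have C4-C8 measuring 1.53 Å at the reactant end of the path, then C4-C8 measuring 1.89 Å at the transition state. The forecast of 1.85 Å for C4-C8 was 0.04 Å too short, which counts as a hit. For the carbon-oxygen bond of the ring, the same structures have O2-C7 measuring 1.40 Å at the reactant end of the path, then O2-C7 measuring 2.03 Å at the transition state. The forecast of 2.15 Å for O2-C7 was 0.12 Å too long, which counts as a hit.

Now the look of the saddle point. The bond orders are of Wiberg's kind, in the IAO basis and the charges are IAO charges, at B3LYP-D3(BJ)/def2-SVP. On the side of the products, the structure has a C4-C7 bond order of 1.36 at the transition state and a C8-O2 bond order of 1.48. On the side of the ring, the bond order of C4-C8 at the transition state, 0.45, is larger than that of O2-C7, 0.25. In the motion across the saddle point, of the stretching of the two breaking bonds in the imaginary mode, C4-C8 makes up 65%. Counted by bond order, C4-C8 has covered 52% of the way to its product bond order at the transition state, and O2-C7 has covered 75% of the way to its product bond order. The two breaking bonds have made 63% of their change in bond order on average. The blind forecast that the transition state would be central does not hold: the saddle point is late.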